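Start with the drawing. The ketene `O=[C:2]=[CH:4]C(F)(F)F` has a trifluoromethyl group on C4, and C4 is double-bonded to the ketene carbon C2, which also holds the oxygen that stays a carbonyl in the product. The aldehyde `COC(=O)OC[CH:9]=[O:7]` brings its carbonyl carbon C9 and oxygen O7 at the end of a short chain: C9 is joined to a methylene, and that methylene carries the oxygen of a methyl carbonate.

Put the two side by side and the reaction reads `O=[C:2]=[CH:4]C(F)(F)F.COC(=O)OC[CH:9]=[O:7]>>COC(=O)OC[C@@H:9]1[C@@H:4](C(F)(F)F)[C:2](=O)[O:7]1`. C4-C9 forms and C2-O7 forms. C4-C2 drops to a single bond, and C9-O7 drops to a single bond. The product is a four-membered lactone. Each end of the new carbon-carbon bond carries one of the two groups: C4 has the trifluoromethyl group and C9 has the carbonate-bearing methylene.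

That is where the fork lies. Both paths make the same bonds, and each goes by the name of its product: the trans lactone `COC(=O)OC[C@H]1OC(=O)[C@@H]1C(F)(F)F` and the cis lactone `COC(=O)OC[C@H]1OC(=O)[C@H]1C(F)(F)F`.

From the structures alone the forecaster reasoned that the two paths would share one electronic picture and would differ only in the placing of these two groups. It reasoned that in so small a ring the two groups would come close in the transition state. In the cis arrangement the two groups should sit on the same face of the forming ring, and the fluorines should repel the oxygens of the carbonate chain. In the trans arrangement the two groups would point to opposite faces, and the carbonate chain could turn away from the fluorines. The forecaster expected that the trans lactone path would have the lower barrier, and it guessed a figure for the gap between the two barriers.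

Unless something else is named, an energy here is an electronic energy at ωB97M-V/def2-TZVP on geometries from B3LYP-D3(BJ)/def2-SVP in the gas phase, and a barrier is counted from the separated molecules. For the order of the two paths, the blind forecast that the trans lactone path would have the lower barrier holds: the barrier in electronic energy above the separated molecules at ωB97M-V/def2-TZVP//B3LYP-D3(BJ)/def2-SVP in the gas phase on the cis lactone path, 24.9 kcal/mol, is higher than that on the trans lactone path, 23.4 kcal/mol. On the size of the gap, the blind forecast of 1.5 kcal/mol for the gap by which the trans lactone path would lie below the other, both barriers taken in electronic energy above the separated molecules at ωB97M-V/def2-TZVP//B3LYP-D3(BJ)/def2-SVP in the gas phase, came out exactly right, which counts as a hit. Set side by side in the calculation, the barrier in electronic energy above the separated molecules at ωB97M-V/def2-TZVP//B3LYP-D3(BJ)/def2-SVP in the gas phase of the cis lactone path lies 1.5 kcal/mol above that of the trans lactone path. On these two barriers, the trans lactone path is favoured over the cis lactone path, of the paths computed.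

The calculation behind the geometries has its own pair of barriers: the barrier in electronic energy above the separated molecules at B3LYP-D3(BJ)/def2-SVP in the gas phase on the cis lactone path, 20.2 kcal/mol, is higher than that on the trans lactone path, 18.2 kcal/mol. Each path also has its own reaction energy: the reaction energy in electronic energy between the separate, relaxed molecules of the two sides at ωB97M-V/def2-TZVP//B3LYP-D3(BJ)/def2-SVP in the gas phase on the cis lactone path, -31.9 kcal/mol, is higher than that on the trans lactone path, -33.4 kcal/mol.

What about the transition states themselves? For the bonds and atoms there, by bond order is meant the Wiberg bond order in the IAO basis, by charge the IAO charge, at B3LYP-D3(BJ)/def2-SVP. Start with what the two transition states have in common: the two paths are about the same in the mean share of their change in bond order that the two forming bonds have made, the charge on C4 and the charge on C2, all at the transition state. The first difference is the synchronicity: the synchronicity at the transition state of the cis lactone path, 0.92, is larger than that at the transition state of the trans lactone path, 0.81. The aldehyde carbon comes next, and the charge on C9 at the transition state of the cis lactone path, 0.25 e, is more positive than that at the transition state of the trans lactone path, 0.22 e. The aldehyde oxygen then has its own pair of values: the charge on O7 at the transition state of the trans lactone path, -0.34 e, is more positive than that at the transition state of the cis lactone path, -0.41 e.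

Does the charge on O7 at the transition state go along with the barrier here?

In this pair the lower barrier in electronic energy above the separated molecules at ωB97M-V/def2-TZVP//B3LYP-D3(BJ)/def2-SVP in the gas phase goes with the less negative charge on O7 at the transition state.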